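Two bonds have to be made in `c1ccc([CH:8]=[N+:4]=[N-:9])cc1.CS[CH:1]=[CH2:3]>>CS[C@H:1]1[C@H:8](c2ccccc2)[N:4]=[N:9][CH2:3]1`: C8-C1 and N9-C3. What is given up elsewhere is bond order: C8-N4 drops to a single bond, and C1-C3 drops to a single bond. The step drawn here, read from left to right, is a 1,3-dipolar cycloaddition of a diazo compound to an alkene.

The diazo compound `[N-:9]=[N+:4]=[CH:8]c1ccccc1` is phenyldiazomethane. Its reacting chain runs C8, N4, N9. C8 is the diazo carbon, drawn with a double bond to N4; N4 carries the formal positive charge; N9, at the end of the chain, carries the formal negative charge and is also drawn with a double bond to N4. C8 bears one hydrogen and a phenyl ring, attached directly. The alkene `[CH2:3]=[CH:1]SC` is methyl vinyl sulfide, with its double bond between C1 and C3. C1 bears one hydrogen and the sulfur of a methylsulfanyl group, while C3 is a methylene end that carries two hydrogens and no other group.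

The two ends of the diazo chain meet the two ends of the alkene in a definite sense: C8 is joined to C1, the carbon that bears sulfur, and N9 is joined to C3, the methylene end. The product `CS[C@@H:1]1[CH2:3][N:9]=[N:4][C@H:8]1c1ccccc1` is a five-membered ring that runs C1, C8, N4, N9, C3 and back to C1, and it carries no formal charges. N4 and N9 are joined by a double bond as drawn in the product, just as they are in the diazo compound as drawn. In the ring, C8 bears the phenyl ring and one hydrogen, and its neighbour C1 bears the methylsulfanyl group and one hydrogen. Both are drawn as stereocentres. C3 remains a methylene group, now standing between C1 and N9. At the saddle point the reacting atoms form a ring of five atoms: C8, C1, C3, N9 and N4.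

At B3LYP-D3(BJ)/def2-SVP in the gas phase: electronic energies, counted from the complex of the two partners; a bond's progress is the share made of its change in Wiberg bond order between the path's two ends. 21.4 kcal/mol up to the saddle point, -20.7 kcal/mol from end to end of the path. The saddle point has C8-C1 at 2.22 Å (bond order 0.35) and N9-C3 at 2.19 Å (bond order 0.36). On the mean the two forming bonds have come 37% of their way at the saddle point; the 657 steps of its class computed alike show a median of 34%, eight of ten between 27% and 39%: this step lies inside that span. Cut in two at their median reaction energy, -23.3 kcal/mol, these steps part so: the more downhill half has its saddle points at a median of 32%, the other half at 37%: in this class the bonds have come less far at the saddle points of the more downhill steps; this step is of the less downhill half. Three classes, computed alike and ordered by their median reaction energies, each with that median and, behind it, the median of how far the bonds have come at its saddle points: a 1,3-dipolar cycloaddition of a sulfine (a thiocarbonyl oxide) to an alkyne, 405 steps: -57.5 kcal/mol, 30%; this step's class, 657 steps: -23.3 kcal/mol, 34%; a Nazarov cyclisation, 34 steps: -2.8 kcal/mol, 45%. On a next step of this step's class allow for 7 points to either side of the class's median: eight of ten or more of its steps lie within that; less far the more downhill that next step is. For steps of this kind the more reliable ωB97M-V/def2-TZVP puts the reaction energy about 8 kcal/mol lower than B3LYP-D3(BJ)/def2-SVP does, which would make it about -29 kcal/mol for this step. At ωB97M-V/def2-TZVP the median reaction energy for this step's class would be about -31 kcal/mol in place of -23.3 kcal/mol. At ωB97M-V/def2-TZVP the median reaction energy for the 1,3-dipolar cycloaddition of a sulfine to an alkyne would be about -50 kcal/mol in place of -57.5 kcal/mol.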